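The reactant `C=[C:8]([C:3](N)=O)[C:7](C)=[C:5](N)N` is an open chain: a terminal methylene group doubly bonded to a carbon that bears a primary amide group and, by a single bond, a methyl-substituted alkene carbon whose partner holds two amino groups. In the product `C=[C:8]=[C:7](C)[C:5](N)(N)[C:3](N)=O` the amide group stands on the diamino carbon and the chain is an allene. C3-C5 forms and C3-C8 breaks, and the reacting atoms form a ring of four atoms at the transition state.

Reactant end of the path, transition state, product end: in that order, the Wiberg orders (IAO basis, at B3LYP-D3(BJ)/def2-SVP) of the bonds that change: C3-C5 0.00, 0.32, 0.89; C3-C8 0.96, 0.41, 0.00; C8-C7 1.15, 1.67, 1.88; C5-C7 1.47, 1.07, 0.93. C3-C8 is the bond from the amide carbonyl carbon to the chain carbon next to the methylene group, and C3-C5 joins that carbonyl carbon to the carbon with the two amino groups; of the bonds that form or break, C3-C8, which breaks, has come furthest at the transition state, 58% of its change in bond order, and C3-C5, which forms, least, 36%. The synchronicity at the transition state is 0.77: it is counted only over the bonds that form or break (C3-C5 and C3-C8), not over those that only change their order, and 1 would mean that all of them have gone through the same share of their change in bond order. The transition state has a single imaginary frequency of 656i cm-1; of the stretching of the two forming and breaking bonds in that mode C3-C8 makes up the largest share, 57%.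

Atom by atom, the IAO charge, at B3LYP-D3(BJ)/def2-SVP, in e at the reactant end of the path, the transition state, the product end: C3 0.44, 0.29, 0.41; C8 -0.03, -0.01, 0.01; C7 -0.15, -0.06, -0.03; C5 0.24, 0.25, 0.19. C3 is the carbonyl carbon of the migrating amide group, bonded throughout to its oxygen and its nitrogen; of the three places it is at the transition state that C3 is most negative: by 0.15 e against the reactant end of the path, by 0.12 e against the product end. The Wiberg orders of an atom's own changing bonds, summed at the reactant end of the path, then at the transition state, then at the product end: C3 (C3-C5 and C3-C8): 0.96, 0.73, 0.89, with its lowest value at the transition state. Of every 100 labelled atoms, in the steps computed for this set as this one was, that have two or more changing bonds and are more negative at the transition state than at either end of the path, the sum of these bonds' orders is lowest at the transition state, by 0.10 or more against both ends, in 95, neither lowest nor highest by that much in 5, and highest in 0; C3 is one of the 95 with the lowest sum at the transition state. For the passage of the amide group from C8 to C5 the calculation gives a barrier in electronic energy above the minimum at the reactant end of the path at ωB97M-V/def2-TZVP//B3LYP-D3(BJ)/def2-SVP in the gas phase that comes to 81.7 kcal/mol.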